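Start with what sits on the reacting atoms in `C/[CH:5]=[CH:9]/[CH:4]=[CH2:2].CC(=O)OC[CH:8]=[O:6]>>CC(=O)OC[C@H:8]1[CH2:2][CH:4]=[CH:9][C@@H:5](C)[O:6]1`. C5 carries a methyl group, and C2 is a bare methylene end. The inner carbons C4 and C9 carry only hydrogen. C8 is the aldehyde carbon and bears the acetoxymethyl group, and O6 is its oxygen.

As drawn, from left to right, this step is a hetero-Diels-Alder reaction of a diene with a heterodienophile.

Two bonds must form, C2-C8 and C5-O6, and the drawing closes a six-membered ring containing O6. C8-O6 drops to a single bond, as do C2-C4 and C9-C5, and C4-C9 rises to a double bond.

From these structures one would expect a diene only mildly rich in electrons. The forecaster thought the acetoxymethyl group would give the carbonyl only weak activation. The forecaster assumed that no Lewis acid would polarise the carbonyl. The forecaster reasoned that the carbonyl pi bond was strong, so the barrier should sit above that of an all-carbon case with a similar partner. The forecaster judged that two pi bonds would turn into two sigma bonds including one carbon-oxygen bond; it expected a clearly exothermic reaction that would release less energy than an all-carbon one.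

Now for the numbers. Unless something else is named, barriers are counted from the separated molecules and given in electronic energy, in the gas phase, at ωB97M-V/def2-TZVP//B3LYP-D3(BJ)/def2-SVP. For this saddle point the calculation arrives at a 20.1 kcal/mol barrier at ωB97M-V/def2-TZVP//B3LYP-D3(BJ)/def2-SVP in the gas phase, in electronic energy, above the separated molecules. On the height of the climb, the blind forecast of 24.0 kcal/mol for the barrier in electronic energy above the separated molecules at ωB97M-V/def2-TZVP//B3LYP-D3(BJ)/def2-SVP in the gas phase proved 3.9 kcal/mol too high.

The same saddle point can be quoted in other kinds of energy. With zero-point energy counted in, the climb appears as a 22.3 kcal/mol barrier at ωB97M-V/def2-TZVP//B3LYP-D3(BJ)/def2-SVP in the gas phase, in electronic energy with zero-point energy, above the separated molecules. Enthalpy is the next kind, with a 21.4 kcal/mol barrier at ωB97M-V/def2-TZVP//B3LYP-D3(BJ)/def2-SVP in the gas phase, in enthalpy, above the separated molecules. Then free energy enters, and the computed figure is a 35.4 kcal/mol barrier at ωB97M-V/def2-TZVP//B3LYP-D3(BJ)/def2-SVP in the gas phase, in free energy (harmonic, 1 atm), above the separated molecules. Giving the low modes their own treatment yields a 36.2 kcal/mol barrier at ωB97M-V/def2-TZVP//B3LYP-D3(BJ)/def2-SVP in the gas phase, in free energy (low modes after Grimme, 1 atm), above the separated molecules.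

The standard state of a dissolved species is the fixed reference concentration at which its free energy is counted, in place of a fixed gas pressure. Counted that way, the harmonic treatment comes to a 33.5 kcal/mol barrier at ωB97M-V/def2-TZVP//B3LYP-D3(BJ)/def2-SVP in the gas phase, in free energy (harmonic, 1 M), above the separated molecules. The low-mode treatment stands at a 34.3 kcal/mol barrier at ωB97M-V/def2-TZVP//B3LYP-D3(BJ)/def2-SVP in the gas phase, in free energy (low modes after Grimme, 1 M), above the separated molecules.

Next, keep the geometries and change the method. On the geometries optimised at B3LYP-D3(BJ)/def2-SVP, the saddle point's and those of the minima on both sides, the barrier in electronic energy above the separated molecules in the gas phase comes to 14.4 kcal/mol at B3LYP-D3(BJ)/def2-SVP, 22.1 kcal/mol at B3LYP/6-31G(d), 16.7 kcal/mol at M06-2X/6-31G(d), 12.7 kcal/mol at PBE0-D3(BJ)/def2-SVP and 20.1 kcal/mol at ωB97M-V/def2-TZVP. Taking the geometry's own method as the base, in electronic energy in the gas phase, the change from B3LYP-D3(BJ)/def2-SVP to B3LYP/6-31G(d)//B3LYP-D3(BJ)/def2-SVP raises the barrier, counted from the separated molecules, by 7.7 kcal/mol. Next in the same comparison, in electronic energy in the gas phase, the change from B3LYP-D3(BJ)/def2-SVP to M06-2X/6-31G(d)//B3LYP-D3(BJ)/def2-SVP raises the barrier, counted from the separated molecules, by 2.3 kcal/mol. Finally, in electronic energy in the gas phase, the change from B3LYP-D3(BJ)/def2-SVP to PBE0-D3(BJ)/def2-SVP//B3LYP-D3(BJ)/def2-SVP lowers the barrier, counted from the separated molecules, by 1.7 kcal/mol.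

That leaves where the step leads. The path ends with a -24.6 kcal/mol reaction energy at ωB97M-V/def2-TZVP//B3LYP-D3(BJ)/def2-SVP in the gas phase, in electronic energy, between the minima at the two ends of the path. The geometry's own method has a -22.4 kcal/mol reaction energy at B3LYP-D3(BJ)/def2-SVP in the gas phase, in electronic energy, between the minima at the two ends of the path. The separated molecules show a -29.7 kcal/mol reaction energy at ωB97M-V/def2-TZVP//B3LYP-D3(BJ)/def2-SVP in the gas phase, in electronic energy, between the separate, relaxed molecules of the two sides. The blind forecast of -22.0 kcal/mol for the reaction energy in electronic energy between the separate, relaxed molecules of the two sides at ωB97M-V/def2-TZVP//B3LYP-D3(BJ)/def2-SVP in the gas phase proved 7.7 kcal/mol too high.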